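`[Pd+:5]<-1<-2(<-[P:4](C)(C)CC[P:2]2(C)C)([c:1]2c(CC)nn(C)c2C(=O)NCc2ccc(COCC)cc2)<-[CH2:3]=[CH2:6]1`

A: Next to Pd5 sit C1 of a pyrazole ring, the alkene carbons C3 and C6, and the phosphorus atoms P2 and P4. Here is the whole step. `[Pd+:5]<-1<-2(<-[P:4](C)(C)CC[P:2]2(C)C)([c:1]2c(CC)nn(C)c2C(=O)NCc2ccc(COCC)cc2)<-[CH2:3]=[CH2:6]1>>[Pd+:5]<-1<-2(<-[P:4](CC[P:2]2(C)C)(C)C)[CH2:6][CH2:3][c:1]21c(n(nc2CC)C)C(=O)NCc1ccc(COCC)cc1`

B: In the starting complex Pd5 holds bis(dimethylphosphino)ethane. What else hangs on the pyrazole ring?

A: On one neighbour of C1 there is an ethyl group, and on the other a carboxamide. One ring nitrogen holds a methyl group. The amide nitrogen holds a benzyl group, and that benzene ring carries an ethoxymethyl group.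

B: Where do the geometries and energies come from?

A: Both energies and geometries were produced by a neural network potential named OrbMol v2.

B: And what does the step do with these groups?

A: The step is the shift of an aryl carbon from cationic palladium to a bound alkene.

B: Which atoms take part?

A: As drawn, C1-C3 forms, Pd5-C3 breaks, Pd5-C1 loosens, C6-C3 drops from a double to a single bond and Pd5-C6 goes from a dative to a single bond. In the end drawing, C6 is bonded to Pd5 and to C3, and C3 is bonded to C1. Pd5, C6, C3 and C1 make up a ring there.

B: What becomes of C1 in that ring?

A: At the end C1 still fills a site on Pd5, and the drawing gives this looser hold as an arrow.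

B: The drawing leaves some things open. Where do the ligands stand around the metal?

A: At the start C1 stands across Pd5 from P2, at the end C6 from P4, and no rearranged form was examined.

B: How does the alkene lie at the start?

A: The alkene starts near the plane of the other ligands, so no turn from an upright form is in the barrier.

B: And what charge is on the complex?

A: The whole bears one positive charge, with no counterion.

B: Now the shape. What happens among the carbons?

A: C1-C3 moves from 2.76 Å at the start to 2.05 Å in the transition structure and to 1.52 Å at the end. C6-C3 is 1.36 Å at the start, 1.42 Å at the transition state and 1.53 Å at the end.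

B: And at the metal?

A: At the start Pd5-C1 is 2.05 Å, at the saddle point 2.10 Å. Pd5-C3 reads 2.38 Å in the transition structure, against 2.34 Å at the start and 2.67 Å at the end. At the saddle point Pd5-C6 is 2.12 Å, at the end 2.05 Å.

B: What about the phosphorus atoms?

A: At the saddle point Pd5-P2 measures 2.29 Å; it is 2.36 Å at the start and 2.23 Å at the end. Pd5-P4 passes from 2.25 Å at the start to 2.30 Å in the transition structure and to 2.36 Å at the end.

B: How were the energies finished?

A: OrbMol v2 aims to copy ωB97M-V/def2-TZVPD; a small network trained at that level on similar steps corrected its electronic energies.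

B: Then what is the barrier?

A: The scale is gas-phase electronic energy, from the starting form. The path crosses a saddle point 10.8 kcal/mol above the start. One initial conformer stands behind the barrier.

B: And the far side of the step?

A: The end lies 15.6 kcal/mol below the start. From there the complex faces a return barrier of 26.4 kcal/mol.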